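We start with the ring of five atoms in which the bonds change, and here is the step as drawn: `CC[N+:7](=[CH2:1])[O-:4].c1coc([C:5]#[CH:8])n1>>CC[N:7]1[CH2:1][C:5](c2ncco2)=[CH:8][O:4]1`. Let us walk round that ring: C1, N7, O4, C8, C5, and back to C1. C1 is a methylene end, double-bonded to N7. N7 carries the ethyl group and a formal positive charge, and O4, bonded to N7, has a formal negative charge. In the other molecule C5 and C8 share a triple bond, C8 bears a hydrogen, and C5 bears the oxazole ring. Two bonds form, C1-C5 and O4-C8, and the ring closes. In the product C1-N7 drops to a single bond, the formal charges are gone, and a double bond remains between C5 and C8.

As drawn, from left to right, this step is a 1,3-dipolar cycloaddition of a nitrone to an alkyne.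

Now our question for the board: how high is the barrier of this step? We have one saddle point and several numbers that we can quote for it. Which zero do we count from? And what becomes of the number when we change the method behind the energy?

Before we quote anything, we agree on terms: the level is ωB97M-V/def2-TZVP//B3LYP-D3(BJ)/def2-SVP in the gas phase, the energies are given in electronic energy and a barrier is counted from the separated molecules, unless something else is named. On those terms the saddle point carries a barrier that comes to 8.0 kcal/mol above the separated molecules, in electronic energy at ωB97M-V/def2-TZVP//B3LYP-D3(BJ)/def2-SVP in the gas phase.

The two partners also give us a second starting point, the complex that they form at the reactant end of the path. The same saddle point also carries a barrier that comes to 14.6 kcal/mol above the complex of the two partners, in electronic energy at ωB97M-V/def2-TZVP//B3LYP-D3(BJ)/def2-SVP in the gas phase. How far apart do the two zeros lie at the level of the geometries? Counted from the complex of the two partners the barrier in electronic energy at B3LYP-D3(BJ)/def2-SVP in the gas phase is 8.6 kcal/mol higher than counted from the separated molecules. One caution: in a basis of this size each partner borrows the other's basis functions once the two are close, which lowers the complex and the transition state by a few kcal/mol against the separated molecules (basis-set superposition).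

Let us leave the zero now and turn to the method. What does the barrier look like across the methods we have? Keeping the structures of the saddle point and of the minima on both sides as B3LYP-D3(BJ)/def2-SVP gave them, the barrier in electronic energy above the separated molecules in the gas phase is 3.3 kcal/mol at B3LYP-D3(BJ)/def2-SVP, 4.3 kcal/mol at M06-2X/6-31G(d), 8.7 kcal/mol at M06-2X/def2-TZVP, 8.5 kcal/mol at ωB97X-D/6-311+G(d,p) and 8.0 kcal/mol at ωB97M-V/def2-TZVP.

We can take the comparisons with the geometry's own level one at a time. To begin, set against B3LYP-D3(BJ)/def2-SVP, M06-2X/6-31G(d)//B3LYP-D3(BJ)/def2-SVP moves the barrier, counted from the separated molecules, by 1.0 kcal/mol: the two values count as about the same; both barriers are in electronic energy in the gas phase. Next, set against B3LYP-D3(BJ)/def2-SVP, M06-2X/def2-TZVP//B3LYP-D3(BJ)/def2-SVP raises the barrier, counted from the separated molecules, by 5.4 kcal/mol; both barriers are in electronic energy in the gas phase. Then, set against B3LYP-D3(BJ)/def2-SVP, ωB97X-D/6-311+G(d,p)//B3LYP-D3(BJ)/def2-SVP raises the barrier, counted from the separated molecules, by 5.2 kcal/mol; both barriers are in electronic energy in the gas phase.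

Where does the step lead once the ring has closed? The step has a reaction energy that comes to -49.5 kcal/mol between the minima at the two ends of the path, in electronic energy at ωB97M-V/def2-TZVP//B3LYP-D3(BJ)/def2-SVP in the gas phase. The path has a reaction energy that comes to -47.7 kcal/mol between the minima at the two ends of the path, in electronic energy at B3LYP-D3(BJ)/def2-SVP in the gas phase.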